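`CC(=O)O/[CH:6]=[CH:1]/[CH:7]=[CH2:9].N#C[CH:5]=[CH2:4]`

We have one position to play with today: the group on C5 of the alkene partner. Four groups go there, and we take them in this order: cyano, formyl, nitro and methoxycarbonyl. On the board that gives the partners `[CH2:4]=[CH:5]C#N`, `C=CC=O`, `C=C[N+](=O)[O-]` and `C=CC(=O)OC`.

Everything else stays the same from member to member. The other molecule in all four is the diene `[CH2:9]=[CH:7]/[CH:1]=[CH:6]/OC(C)=O`. We read its carbon chain as C9, C7, C1, C6: C9 is the methylene end, and C6 carries the acetate oxygen. On the partner, C5 carries the varied group, and C4 is the bare methylene end, joined to C5 by a double bond.

Let us write one member out in full, the cyano member: `CC(=O)O/[CH:6]=[CH:1]/[CH:7]=[CH2:9].N#C[CH:5]=[CH2:4]>>CC(=O)O[C@@H:6]1[CH:1]=[CH:7][CH2:9][C@H:5](C#N)[CH2:4]1`.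

Now we read across the arrow. Two bonds form, C9-C5 and C6-C4. They tie the two molecules to each other at both ends of the diene chain, so a ring closes, and the drawn product has a six-membered ring of C9, C7, C1, C6, C4 and C5. No bond breaks as drawn. We start with three double bonds: C9-C7, C1-C6 and C5-C4. Each of these drops to a single bond. C7-C1 rises to a double bond, and it is the one double bond left in the drawn ring, as in the nitro product `CC(=O)O[C@H:6]1[CH:1]=[CH:7][CH2:9][C@@H:5]([N+](=O)[O-])[CH2:4]1`. The varied group stays on C5 outside the ring, and the acetate oxygen stays on C6. At the transition state the reacting atoms of each member form a ring of six atoms.

We should also look at the two new bonds as drawn, because they are different bonds. C9-C5 joins the methylene end of the diene to the carbon with the varied group. C6-C4 joins the carbon with the acetate oxygen to the methylene end of the partner. Each new bond has one end that carries a group and one end that carries only hydrogens.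

What differs, then? Only what hangs on C5, and it hangs directly on a reacting atom. C5 takes the new bond C9-C5, and its neighbour C4 takes C6-C4. If we sort the members by the atom bonded to C5, three of them put a carbon there and one puts a nitrogen. That nitrogen belongs to the nitro member, where it is drawn with a plus sign and one of its oxygens with a minus sign. Among the three with a carbon on C5, the formyl and methoxycarbonyl members both have that carbon double-bonded to oxygen. The two part in the remaining atom on that carbon: a hydrogen in the formyl member, a methoxy oxygen in the methoxycarbonyl member. In the cyano member the carbon on C5 is triple-bonded to nitrogen. That leaves three sets on the board: the cyano group by itself, the formyl and methoxycarbonyl pair, and the nitro group by itself.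

Two things are open. How high is the climb for each group? And which other quantity changes from member to member along with it? Do the two members with a carbon-oxygen double bond on C5 stand side by side in each ordering?

A word on bookkeeping: barriers are counted from the separated molecules; unless something else is named they are given in electronic energy, in the gas phase, at ωB97M-V/def2-TZVP//B3LYP-D3(BJ)/def2-SVP.

In the calculation, in rising order of the barrier in electronic energy above the separated molecules at ωB97M-V/def2-TZVP//B3LYP-D3(BJ)/def2-SVP in the gas phase: the nitro member, 14.0 kcal/mol; the formyl member, 15.8 kcal/mol, and the methoxycarbonyl member, 15.8 kcal/mol, about the same; the cyano member, 17.9 kcal/mol. For the width of that ladder the calculation has a range of 3.9 kcal/mol between the lowest and the highest value of the barrier in electronic energy above the separated molecules at ωB97M-V/def2-TZVP//B3LYP-D3(BJ)/def2-SVP in the gas phase in the series.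

Now we take one other quantity at a time, beginning with the whole step, from the two molecules to the ring. Does the reaction energy change from member to member along with the barrier? For the whole step as computed, in rising order of the reaction energy in electronic energy between the separate, relaxed molecules of the two sides at ωB97M-V/def2-TZVP//B3LYP-D3(BJ)/def2-SVP in the gas phase: the nitro member, -51.6 kcal/mol; the methoxycarbonyl member, -47.7 kcal/mol, and the cyano member, -47.6 kcal/mol, about the same; the formyl member, -45.7 kcal/mol.

Next we go to the transition state itself and to the two bonds we marked on the board. How long is C9-C5, the bond that ends on the carbon with the varied group, in each member? In the optimised structures, in rising order of the length of C9-C5 at the transition state: the nitro member, 2.32 Å, and the cyano member, 2.33 Å, and the methoxycarbonyl member, 2.33 Å, about the same; the formyl member, 2.41 Å. And what about the new bond at the other end of the diene chain? For that one, in rising order of the length of C6-C4 at the transition state: the formyl member, 2.11 Å; the methoxycarbonyl member, 2.15 Å, and the cyano member, 2.16 Å, and the nitro member, 2.17 Å, about the same.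

Lengths give us distances. For the change in the bonds themselves we turn to bond orders, and bond orders are Wiberg bond orders in the IAO basis, at B3LYP-D3(BJ)/def2-SVP. Where on the way from the two molecules to the ring does the saddle point lie? The calculation places it clearly: the transition state is early in all four members. Let us put the percentages on the board member by member, in our usual order. Here the two forming bonds have made 36% of their change in bond order on average at the transition state of the cyano member, and the two forming bonds have made 34% of their change in bond order on average at the transition state of the formyl member. Then the two forming bonds have made 33% of their change in bond order on average at the transition state of the nitro member, and the two forming bonds have made 34% of their change in bond order on average at the transition state of the methoxycarbonyl member.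

An average over two bonds leaves one question open: how evenly do they change in each member? In rising order of the synchronicity at the transition state: the formyl member, 0.78; the methoxycarbonyl member, 0.87, and the nitro member, 0.87, and the cyano member, 0.89, about the same.

That brings us to one member and its own two bonds. Which of them has come further in the formyl member, and what do the distances say there? At the transition state of the formyl member, C9-C5 is less advanced than C6-C4, and C6-C4 at the transition state of the formyl member, 2.11 Å, is shorter than C9-C5, 2.41 Å.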